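`N#[C:2][CH2:7][C:4](=O)[O:5]N`

Which bonds have to be made and broken among C2, C4, O5 and C7 in `N#[C:2][CH2:7][C:4](=O)[O:5]N>>O=[C:4]=[CH2:7].N#[C:2][O:5]N`? Sorted by what happens to the bonds, this step stands with steps that start from one molecule, from two public data sets, recomputed at one level, in which likewise a carbon-oxygen bond forms, a carbon-carbon bond breaks, a carbon-oxygen bond breaks and a carbon-carbon single bond becomes a double bond. The sorting looks at the changing bonds and at which of them share an atom, at nothing beyond in the molecule; the members hold up to 10 non-hydrogen atoms.

Take the list bond by bond: O5-C2 forms, C7-C2 breaks, C4-O5 breaks, and C7-C4 rises to a double bond. What do you have in the reactant, `N#[C:2][CH2:7][C:4](=O)[O:5]N`? It is one open chain. C2 is the carbon of a cyano group, triple-bonded to its nitrogen and joined to the methylene carbon C7. C7 bears two hydrogens and also links to C4, a carbonyl carbon. C4 bears a doubly bonded oxygen and the singly bonded O5, and O5 in turn bears an amino group. What do you have in the products? Two molecules. Ketene, `[CH2:7]=[C:4]=O`, holds the new double bond C7-C4, and C4 now bears two double bonds, one to C7 and one to its oxygen. The other product, `N#[C:2][O:5]N`, holds the new bond O5-C2, and O5 now bears the cyano carbon and the amino nitrogen. And at the saddle point? There C2, C7, C4 and O5 form a ring of four atoms.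

The two barriers told here count from the minimum at the reactant end of the path; in this class one molecule passes through the saddle point; all at B3LYP-D3(BJ)/def2-SVP in the gas phase, the geometries and harmonic frequencies too. A barrier with zero-point energy is the electronic barrier plus the change in the energy that vibrations retain at absolute zero. In electronic energy the barrier is 85.1 kcal/mol, with zero-point energy 82.1 kcal/mol: this step's correction comes to -3.0 kcal/mol. 325 of this class's steps give a median correction of -3.1 kcal/mol; their middle four fifths span -4.3 kcal/mol to -2.0 kcal/mol; the step told here lies inside that range. For a further step of the class: its electronic barrier less 3.1 kcal/mol, margin 1.2 kcal/mol: enough in at least four of five counted steps. On this step the rule predicts 82.0 kcal/mol, the calculation finds 82.1 kcal/mol, 0.1 kcal/mol away, inside the margin.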